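The forecaster had before it the drawn structures, the bonds that change, the method and the medium, and none of the computed energies or geometries. The reactant `[H]/N=[C:3]1\[N:2]=[CH:8][C:1]1=C` is a ring of four atoms, C3, N2, C8 and C1, in which C3 bears an exocyclic imine group and C1 an exocyclic methylene group. The product `C=[C:1]=[CH:8][N:2]=[C:3]=N` is an open chain. On the way C3-C1 breaks. In the drawn structures C1-C8 rises to a double bond, C8-N2 drops to a single bond, and C3-N2 rises to a double bond. In the chain C1 stands between two carbon-carbon double bonds and C3 between two carbon-nitrogen double bonds.

The forecaster reasoned that the step is an electrocyclic opening in which the electrons of the ring bond feed into the two neighbouring ring bonds. It expected energy to be released on opening, which should place the saddle point before the ring bond is stretched to its end. Against this, the forecaster argued that the exocyclic groups would have to twist as the ring bond lengthens, and that this demand should keep the barrier up. The forecaster thought of openings of related small rings with a methylene group as the reference for the height, and it reasoned that the nitrogen atoms would change that height only slightly. The forecaster concluded that the transition state would lie midway along the path, with the ring bond stretched noticeably beyond its starting length.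

In the calculation the path has a single stage, and the saddle point, where the reacting atoms form a ring of four atoms, has a single imaginary frequency of 783i cm-1. The geometry of the ring bond comes next. The optimised structures show a C3-C1 distance of 1.51 Å at the reactant end of the path and a C3-C1 distance of 2.04 Å at the transition state. For this distance, the forecast of 2.10 Å for C3-C1 is 0.06 Å longer than the calculated value and counts as a hit.

The energy needs a convention: what follows is electronic energy at ωB97M-V/def2-TZVP on geometries from B3LYP-D3(BJ)/def2-SVP in the gas phase wherever nothing else is named, with each barrier counted from the minimum at the reactant end of the path. The climb from the ring to the saddle point comes out as a barrier in electronic energy above the minimum at the reactant end of the path at ωB97M-V/def2-TZVP//B3LYP-D3(BJ)/def2-SVP in the gas phase that comes to 41.1 kcal/mol. On the height, the blind forecast of 29.0 kcal/mol for the barrier in electronic energy above the minimum at the reactant end of the path at ωB97M-V/def2-TZVP//B3LYP-D3(BJ)/def2-SVP in the gas phase lies 12.1 kcal/mol under the calculated value. Across the whole path the computation finds a reaction energy in electronic energy between the minima at the two ends of the path at ωB97M-V/def2-TZVP//B3LYP-D3(BJ)/def2-SVP in the gas phase that comes to 3.8 kcal/mol. At this level the opening is uphill, so the forecaster's expectation that energy would be released does not hold.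

What remains is the position of the saddle point along the path, and here charges are IAO charges and bond orders are Wiberg bond orders in the IAO basis, at B3LYP-D3(BJ)/def2-SVP. The breaking bond retains a C3-C1 bond order of 0.41 at the transition state, and the three other ring bonds show a C1-C8 bond order of 1.47, a C8-N2 bond order of 1.33 and a C3-N2 bond order of 1.42. By this measure C3-C1 has made 61% of its change in bond order. The blind forecast that the transition state would be central does not hold: the transition state is late.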